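What exactly is "the barrier" of this step, when one saddle point seems to come with several numbers?

Start with the step as drawn: `CO/[CH:6]=[CH:1]/[CH:2]=[CH2:4].C[C:3](c1ccco1)=[S:8]>>CO[C@H:6]1[CH:1]=[CH:2][CH2:4][S:8][C@:3]1(C)c1ccco1`. In the diene `[CH2:4]=[CH:2]/[CH:1]=[CH:6]/OC`, C6 carries a methoxy group and C4 is a methylene end. In the thiocarbonyl compound `C[C:3](=[S:8])c1ccco1`, C3 carries a methyl group and a furan ring, and it is double-bonded to S8. C6-C3 and C4-S8 are the new bonds. C3-S8, C6-C1 and C2-C4 each drop to a single bond, and C1-C2 rises to a double bond. The product holds a six-membered ring of C6, C1, C2, C4, S8 and C3. The step drawn here, read from left to right, is a hetero-Diels-Alder reaction of a diene with a thiocarbonyl compound.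

How high is this step, in which kind of energy, and counted from where? We need a convention: energies are given in electronic energy at ωB97M-V/def2-TZVP//B3LYP-D3(BJ)/def2-SVP in the gas phase and a barrier is counted from the separated molecules, unless something else is named. On that convention the step has a barrier that comes to 13.5 kcal/mol above the separated molecules, in electronic energy at ωB97M-V/def2-TZVP//B3LYP-D3(BJ)/def2-SVP in the gas phase.

Now take the kinds of energy one at a time. What happens once the vibrations enter at absolute zero? The step then shows a barrier that comes to 15.0 kcal/mol above the separated molecules, in electronic energy with zero-point energy at ωB97M-V/def2-TZVP//B3LYP-D3(BJ)/def2-SVP in the gas phase. And with enthalpy? The calculation arrives at a barrier that comes to 14.2 kcal/mol above the separated molecules, in enthalpy at ωB97M-V/def2-TZVP//B3LYP-D3(BJ)/def2-SVP in the gas phase.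

The free energy of activation is the difference in Gibbs energy between the saddle point and the starting species, the quantity that enters the rate of the step. Here the step has a barrier that comes to 29.1 kcal/mol above the separated molecules, in free energy (harmonic, 1 atm) at ωB97M-V/def2-TZVP//B3LYP-D3(BJ)/def2-SVP in the gas phase. Does the treatment of the low vibrational modes touch this value? The next number is a barrier that comes to 29.6 kcal/mol above the separated molecules, in free energy (low modes after Grimme, 1 atm) at ωB97M-V/def2-TZVP//B3LYP-D3(BJ)/def2-SVP in the gas phase. The standard state is the remaining choice. With harmonic modes the step has a barrier that comes to 27.2 kcal/mol above the separated molecules, in free energy (harmonic, 1 M) at ωB97M-V/def2-TZVP//B3LYP-D3(BJ)/def2-SVP in the gas phase. With the low modes treated as before, it has a barrier that comes to 27.7 kcal/mol above the separated molecules, in free energy (low modes after Grimme, 1 M) at ωB97M-V/def2-TZVP//B3LYP-D3(BJ)/def2-SVP in the gas phase.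

From where is the barrier counted? Until now the zero has been the separated molecules. The two partners also form a complex, and that minimum at the reactant end of the path is a second zero. From it the step has a barrier that comes to 15.4 kcal/mol above the complex of the two partners, in electronic energy at ωB97M-V/def2-TZVP//B3LYP-D3(BJ)/def2-SVP in the gas phase. In free energy, the same saddle point has a barrier that comes to 20.0 kcal/mol above the complex of the two partners, in free energy (harmonic, 1 atm) at ωB97M-V/def2-TZVP//B3LYP-D3(BJ)/def2-SVP in the gas phase.

How far apart do the two zeros lie? Counted from the complex of the two partners the barrier in electronic energy at B3LYP-D3(BJ)/def2-SVP in the gas phase is 3.9 kcal/mol higher than counted from the separated molecules. The depth of the complex is no sharp number here: in a double-zeta basis close partners borrow each other's basis functions, and that lowers both the complex and the transition state by a few kcal/mol against the separated molecules.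

Where does the step lead? The step has a reaction energy that comes to -12.0 kcal/mol between the minima at the two ends of the path, in electronic energy at B3LYP-D3(BJ)/def2-SVP in the gas phase. The step shows a reaction energy that comes to -20.1 kcal/mol between the minima at the two ends of the path, in electronic energy at ωB97M-V/def2-TZVP//B3LYP-D3(BJ)/def2-SVP in the gas phase. This step's numbers are for its exo transition state, which lies above the endo one.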